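The diene `C[C:3]1=[CH:6]C[CH:2]=[CH:5]1` is a five-membered ring whose two double bonds, C6-C3 and C5-C2, are joined through C3-C5; C3 bears a methyl group, and a methylene group links C6 and C2 on the other side. The dienophile `[CH2:4]=[C:7](Br)C=O` has a double bond C7-C4 in which C7 bears both a bromine atom and an aldehyde group, while C4 is an unsubstituted methylene end. To reach `C[C:3]1=[CH:5][C@H:2]2C[C@@H:6]1[C@@:7](Br)(C=O)[CH2:4]2`, C6-C7 forms and C2-C4 forms. C6-C3, C5-C2 and C7-C4 each drop to a single bond, and C3-C5 rises to a double bond. At the transition state the reacting atoms form a ring of six atoms, in the endo arrangement.

The forecaster reasoned that the ring locks the diene in its reactive shape, so that no conformational cost would be paid. It reasoned that the aldehyde group and the bromine pull density out of the double bond of the dienophile and that this should ease the attack. The fully substituted carbon arising at C7 was expected to add something to the climb. For the reaction energy, the forecaster thought of two pi bonds exchanged for two sigma bonds, and it reasoned that the bicyclic skeleton would limit the release.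

A convention comes before any energy: unless something else is named, an energy here is an electronic energy at ωB97M-V/def2-TZVP on geometries from B3LYP-D3(BJ)/def2-SVP in the gas phase, and a barrier is counted from the separated molecules. For the saddle point the calculation gives a 10.1 kcal/mol barrier in electronic energy above the separated molecules at ωB97M-V/def2-TZVP//B3LYP-D3(BJ)/def2-SVP in the gas phase. On the height of this climb, the blind forecast of 14.0 kcal/mol for the barrier in electronic energy above the separated molecules at ωB97M-V/def2-TZVP//B3LYP-D3(BJ)/def2-SVP in the gas phase was 3.9 kcal/mol too high. The product side is reached with a reaction energy of -32.8 kcal/mol in electronic energy between the separate, relaxed molecules of the two sides at ωB97M-V/def2-TZVP//B3LYP-D3(BJ)/def2-SVP in the gas phase. The blind forecast of -30.0 kcal/mol for the reaction energy in electronic energy between the separate, relaxed molecules of the two sides at ωB97M-V/def2-TZVP//B3LYP-D3(BJ)/def2-SVP in the gas phase was 2.8 kcal/mol too high.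

The same saddle point carries other values once the kind of energy changes. With vibrational zero-point terms included, the result is a 12.1 kcal/mol barrier in electronic energy with zero-point energy above the separated molecules at ωB97M-V/def2-TZVP//B3LYP-D3(BJ)/def2-SVP in the gas phase. The thermal step then leads to an 11.5 kcal/mol barrier in enthalpy above the separated molecules at ωB97M-V/def2-TZVP//B3LYP-D3(BJ)/def2-SVP in the gas phase. The free energy of activation is the difference in free energy between the transition state and the starting point, with enthalpy and entropy both counted at the given temperature and standard state. Here it comes out as a 25.4 kcal/mol barrier in free energy (harmonic, 1 atm) above the separated molecules at ωB97M-V/def2-TZVP//B3LYP-D3(BJ)/def2-SVP in the gas phase. Treating the low modes differently yields a 25.9 kcal/mol barrier in free energy (low modes after Grimme, 1 atm) above the separated molecules at ωB97M-V/def2-TZVP//B3LYP-D3(BJ)/def2-SVP in the gas phase. Changing the standard state as well yields a 24.0 kcal/mol barrier in free energy (low modes after Grimme, 1 M) above the separated molecules at ωB97M-V/def2-TZVP//B3LYP-D3(BJ)/def2-SVP in the gas phase.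

The level of theory is the remaining variable: on the geometries optimised at B3LYP-D3(BJ)/def2-SVP, the saddle point's and those of the minima on both sides, the barrier in electronic energy above the separated molecules in the gas phase comes to 2.4 kcal/mol at B3LYP-D3(BJ)/def2-SVP, 5.3 kcal/mol at M06-2X/6-31G(d), 0.3 kcal/mol at PBE0-D3(BJ)/def2-SVP, 10.8 kcal/mol at ωB97X-D/def2-TZVP and 10.1 kcal/mol at ωB97M-V/def2-TZVP.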